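`CC(=O)/[CH:3]=[N+:4](/C)[O-:6].CCCC[C:9]#[CH:1]`

The bonds to make are C3-C9 and O6-C1, in the step `CC(=O)/[CH:3]=[N+:4](/C)[O-:6].CCCC[C:9]#[CH:1]>>CCCC[C:9]1=[CH:1][O:6][N:4](C)[C@@H:3]1C(C)=O`. C3-N4 drops to a single bond. C9-C1 is a triple bond in `[CH:1]#[C:9]CCCC` and a double bond in `CCCC[C:9]1=[CH:1][O:6][N:4](C)[C@@H:3]1C(C)=O`. The product carries a five-membered ring of C3, N4, O6, C1 and C9, with the butyl chain on C9, the methyl group on N4 and the acetyl group on C3.

The step drawn here, read from left to right, is a 1,3-dipolar cycloaddition of a nitrone to an alkyne.

What structure does the calculation work from? The saddle point and the minima on both sides were optimised at B3LYP-D3(BJ)/def2-SVP, and every other level below is a single point on those geometries. At the saddle point the reacting atoms form a ring of five atoms, and the carbonyl group on C3 is s-trans.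

How high is that saddle point at the level of its own geometry? The setting, unless another is named: electronic energy, B3LYP-D3(BJ)/def2-SVP, the gas phase, with a barrier measured from the separated molecules. The step has a 7.2 kcal/mol barrier in electronic energy above the separated molecules at B3LYP-D3(BJ)/def2-SVP in the gas phase. For the step as a whole, the calculation gives a reaction energy of -47.3 kcal/mol in electronic energy between the separate, relaxed molecules of the two sides at B3LYP-D3(BJ)/def2-SVP in the gas phase.

What does B3LYP-D3(BJ)/6-31G(d) make of the same structures? On those geometries the calculation yields a 6.5 kcal/mol barrier in electronic energy above the separated molecules at B3LYP-D3(BJ)/6-31G(d)//B3LYP-D3(BJ)/def2-SVP in the gas phase. Beside it stands a reaction energy of -48.7 kcal/mol in electronic energy between the separate, relaxed molecules of the two sides at B3LYP-D3(BJ)/6-31G(d)//B3LYP-D3(BJ)/def2-SVP in the gas phase. In electronic energy in the gas phase, the change from B3LYP-D3(BJ)/def2-SVP to B3LYP-D3(BJ)/6-31G(d)//B3LYP-D3(BJ)/def2-SVP moves the barrier, counted from the separated molecules, by 0.7 kcal/mol: the two values count as about the same.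

The next basis set to ask about belongs to B3LYP-D3(BJ)/def2-TZVP. Here the step has a 12.9 kcal/mol barrier in electronic energy above the separated molecules at B3LYP-D3(BJ)/def2-TZVP//B3LYP-D3(BJ)/def2-SVP in the gas phase. The two sides are separated by a reaction energy of -39.7 kcal/mol in electronic energy between the separate, relaxed molecules of the two sides at B3LYP-D3(BJ)/def2-TZVP//B3LYP-D3(BJ)/def2-SVP in the gas phase. In electronic energy in the gas phase, the change from B3LYP-D3(BJ)/def2-SVP to B3LYP-D3(BJ)/def2-TZVP//B3LYP-D3(BJ)/def2-SVP raises the barrier, counted from the separated molecules, by 5.7 kcal/mol.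

One question remains: what does another functional give, at M06-2X/6-311+G(d,p)? On the same geometries the step has an 11.8 kcal/mol barrier in electronic energy above the separated molecules at M06-2X/6-311+G(d,p)//B3LYP-D3(BJ)/def2-SVP in the gas phase. For the whole step there is a reaction energy of -48.0 kcal/mol in electronic energy between the separate, relaxed molecules of the two sides at M06-2X/6-311+G(d,p)//B3LYP-D3(BJ)/def2-SVP in the gas phase. In electronic energy in the gas phase, the change from B3LYP-D3(BJ)/def2-SVP to M06-2X/6-311+G(d,p)//B3LYP-D3(BJ)/def2-SVP raises the barrier, counted from the separated molecules, by 4.6 kcal/mol.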